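As drawn, `CCC/[CH:2]=[CH:5]/[CH2:4][O:3][C:1](C)=[CH2:6]` is an ether whose oxygen O3 links two unsaturated carbon fragments. On one side O3 is bonded to C1, which bears a methyl group and a double bond to the terminal methylene C6. On the other side O3 is bonded to the methylene C4, which is joined to C5. C5 is doubly bonded to C2, and C2 carries a propyl chain. The atoms C6, C1, O3, C4, C5 and C2 thus stand in an unbroken chain with a double bond at each end.

In the product `CCC[C@H:2]([CH2:6][C:1](C)=[O:3])[CH:5]=[CH2:4]` the two ends of that chain are joined. C6-C2 forms, and O3-C4 breaks. C1-O3 rises to a double bond, giving a methyl ketone, and C4-C5 rises to a double bond, giving a terminal vinyl group. C6-C1 drops to a single bond, and C5-C2 drops to a single bond. C2 becomes a stereocentre that bears the propyl chain, the vinyl group and the methylene C6. At the saddle point the reacting atoms form a ring of six atoms in a chair shape. The saddle point and the minima on both sides were optimised at B3LYP-D3(BJ)/def2-SVP, and every other level enters as a single point on those structures.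

Two matters are open. By how much does the computed barrier of this rearrangement differ when another level takes the place of the geometry's own? And what does the dispersion term contribute at the geometry's own level? On conventions, energies are given in electronic energy at B3LYP-D3(BJ)/def2-SVP in the gas phase, unless something else is named, and a barrier is counted from the reactant at its lowest located minimum.

The dispersion term comes first: at B3LYP-D3(BJ)/def2-SVP, in electronic energy, the D3(BJ) dispersion term lowers the barrier, counted from the reactant at its lowest located minimum, by 4.3 kcal/mol. Next the other levels in turn: in electronic energy in the gas phase, the change from B3LYP-D3(BJ)/def2-SVP to M06-2X/def2-TZVP//B3LYP-D3(BJ)/def2-SVP raises the barrier, counted from the reactant at its lowest located minimum, by 5.8 kcal/mol. With the third functional and its Pople-type basis set, in electronic energy in the gas phase, the change from B3LYP-D3(BJ)/def2-SVP to ωB97X-D/6-311+G(d,p)//B3LYP-D3(BJ)/def2-SVP raises the barrier, counted from the reactant at its lowest located minimum, by 3.7 kcal/mol. In the split-valence basis set of the geometry, in electronic energy in the gas phase, the change from B3LYP-D3(BJ)/def2-SVP to ωB97X-D/def2-SVP//B3LYP-D3(BJ)/def2-SVP raises the barrier, counted from the reactant at its lowest located minimum, by 6.4 kcal/mol. In the triple-zeta basis set, in electronic energy in the gas phase, the change from B3LYP-D3(BJ)/def2-SVP to ωB97X-D/def2-TZVP//B3LYP-D3(BJ)/def2-SVP raises the barrier, counted from the reactant at its lowest located minimum, by 5.0 kcal/mol.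

What these shifts leave as absolute heights for this one saddle point is set out level by level: keeping the structures of the saddle point and of the minima on both sides as B3LYP-D3(BJ)/def2-SVP gave them, the barrier in electronic energy above the reactant at its lowest located minimum in the gas phase is 27.4 kcal/mol at B3LYP-D3(BJ)/def2-SVP, 31.6 kcal/mol at B3LYP/def2-SVP, 33.2 kcal/mol at M06-2X/def2-TZVP, 31.1 kcal/mol at ωB97X-D/6-311+G(d,p), 33.7 kcal/mol at ωB97X-D/def2-SVP and 32.4 kcal/mol at ωB97X-D/def2-TZVP.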